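Question: how does the cyano group on the oxetane ring of `[N:2]#[C:4][CH:9]1COC1` turn into the isocyano group of `[C-]#[N+]C1COC1`, where on the path does the transition state lie, and how high is the barrier?

Start with the structures as drawn. C9 is a ring carbon of a four-membered ring that holds one oxygen. It carries one hydrogen, it has two ring methylene groups as neighbours, and the ring oxygen stands opposite to it, two bonds away. Outside the ring C9 is bonded to C4, the carbon of the cyano group, and C4 is triply bonded to N2. In the product the same ring carbon is bonded to N2, which now bears a formal positive charge, and C4 is the terminal atom with a formal negative charge. The triple bond is drawn on both sides. Two bonds change: N2-C9 forms and C4-C9 breaks. The three reacting atoms make a ring of three at the transition state.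

What would one expect from the structures alone? The forecaster pictured the ring carbon sliding across the cyano unit through one saddle point, and it expected no intermediate and no second phase on the way. The forecaster reasoned that the isocyano product should lie well above the cyano compound, so that the barrier would have to exceed that gap and should be high. Since the step was thought to run against the energy, the forecaster expected a transition state that would look like the product. The forecaster also expected the old bond to stretch before the new one would take on bonding.

Now follow the path from the reactant end. Two conventions are needed: barriers are counted from the minimum at the reactant end of the path; unless something else is named they are given in electronic energy, in the gas phase, at B3LYP-D3(BJ)/def2-SVP, and the bond orders are of Wiberg's kind, in the IAO basis. The place to look at is the top of the climb, where C9 is held by both ends of the cyano unit: 42% into the stretch of the path in which the bonds change, the electronic energy at B3LYP-D3(BJ)/def2-SVP in the gas phase stands at 64.1 kcal/mol above the minimum at the reactant end of the path; N2-C9 is 1.84 Å long (bond order 0.44), C4-C9 is 1.77 Å long (0.55). As for the position of the saddle point, the transition state lies at 42% of the stretch of the path in which the bonds change. On its character, the blind forecast that the transition state would be late does not hold: judged by how far the bond changes have come, the transition state is central.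

The height of the climb comes next. The calculation gives a barrier of 64.1 kcal/mol in electronic energy above the minimum at the reactant end of the path at B3LYP-D3(BJ)/def2-SVP in the gas phase. On the same geometry it gives a barrier of 58.6 kcal/mol in electronic energy above the minimum at the reactant end of the path at ωB97M-V/def2-TZVP//B3LYP-D3(BJ)/def2-SVP in the gas phase. On the height, the blind forecast of 60.0 kcal/mol for the barrier in electronic energy above the minimum at the reactant end of the path at B3LYP-D3(BJ)/def2-SVP in the gas phase came out 4.1 kcal/mol too low.

Beyond the top, the thing to watch is how C9 is shared between the two ends of the cyano unit on the way to the product: 73% into the stretch of the path in which the bonds change, the electronic energy at B3LYP-D3(BJ)/def2-SVP in the gas phase stands at 52.8 kcal/mol above the minimum at the reactant end of the path; N2-C9 is 1.57 Å long (bond order 0.79), C4-C9 is 2.04 Å long (0.19).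

Do the two bonds change one after the other? The calculation shows that C4-C9 reaches half of its change at 42% of the stretch of the path in which the bonds change, and that N2-C9 reaches half of its change at 48% of that stretch. On the sequence, the blind forecast that C4-C9 would change before N2-C9 along the path has the numbers leaning in its favour: they put C4-C9 ahead, though not by enough on every measure for a firm call. On the number of phases, the forecast that the path would run in one stage holds: the path runs in one stage.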